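In `C/[N+:2]([O-:6])=[CH:4]/c1ccc(F)cc1.C[C:3]#[C:8]C(F)F>>C[N:2]1[O:6][C:8](C(F)F)=[C:3](C)[C@@H:4]1c1ccc(F)cc1` two bonds have to be made, C4-C3 and O6-C8. C4-N2 drops to a single bond, and C3-C8, a triple bond in the alkyne, is a double bond in the ring as drawn. As drawn, from left to right, this step is a 1,3-dipolar cycloaddition of a nitrone to an alkyne.

The nitrone `C/[N+:2]([O-:6])=[CH:4]/c1ccc(F)cc1` carries a methyl group on N2, and the formal positive charge sits on N2 with the formal negative charge on O6. C4 bears the fluorophenyl ring. The alkyne `C[C:3]#[C:8]C(F)F` has a methyl group on C3 and the difluoromethyl group on C8. The new bonds join the two ends of the nitrone unit, C4 and O6, to the two carbons of the alkyne, C3 and C8. N2 forms no new bond as drawn; it stays bonded to C4, O6 and its methyl group.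

The product `C[N:2]1[O:6][C:8](C(F)F)=[C:3](C)[C@@H:4]1c1ccc(F)cc1` holds a ring of five atoms: N2, O6, C8, C3 and C4. Its formal charges are gone, and C4 is a stereocentre as drawn. The methyl group on C3 and the difluoromethyl group on C8 now stand side by side on the ring double bond, and C8 is bonded to O6.

Unless the sentence names something else, read every energy as electronic energy at B3LYP-D3(BJ)/def2-SVP in the gas phase and every barrier as measured from the complex of the two partners. Bond orders are Wiberg bond orders in the IAO basis. In the calculation, the path runs in one stage.

Where does the transition state lie? The transition state is reached at 45% of the stretch of the path in which the bonds change. How far have the bond changes come there? Judged by how far the bond changes have come at the transition state, 34% on average (under 40% early, over 60% late), the transition state is early; the per cent of the stretch says where it lies on the way, which is another measure.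

The atom pairs to look at are C4 with C3 and O6 with C8. In the calculation, at 45% of the stretch of the path in which the bonds change, the electronic energy at B3LYP-D3(BJ)/def2-SVP in the gas phase is 21.8 kcal/mol above the complex of the two partners, with C4-C3 at 2.21 Å (bond order 0.33), O6-C8 at 2.02 Å (0.35). How high is that barrier? The climb comes out as a barrier of 21.8 kcal/mol in electronic energy above the complex of the two partners at B3LYP-D3(BJ)/def2-SVP in the gas phase, with a barrier of 22.8 kcal/mol in electronic energy above the complex of the two partners at ωB97M-V/def2-TZVP//B3LYP-D3(BJ)/def2-SVP in the gas phase beside it.

Past the transition state, C4, C3, O6 and C8 remain the atoms to read. On the computed path, at 96% of the stretch of the path in which the bonds change, the electronic energy at B3LYP-D3(BJ)/def2-SVP in the gas phase is 15.7 kcal/mol below the complex of the two partners, with C4-C3 at 1.61 Å (bond order 0.91), O6-C8 at 1.47 Å (0.94).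

The path goes on beyond the point at 96% of that stretch: the energy there is still 15.5 kcal/mol above the minimum at the product end of the path. The calculation gives the step a -31.2 kcal/mol reaction energy in electronic energy between the minima at the two ends of the path at B3LYP-D3(BJ)/def2-SVP in the gas phase.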